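The bonds to be made and those that lose order are named by the atom labels of the reaction as drawn: `C[N+:2](=[CH2:5])[N-:7]C(=O)C(F)(F)F.c1ccc([C:1]#[CH:4])nc1>>C[N:2]1[CH2:5][CH:4]=[C:1](c2ccccn2)[N:7]1C(=O)C(F)(F)F`. As drawn, from left to right, this step is a 1,3-dipolar cycloaddition of an azomethine imine to an alkyne. Two bonds form: C5-C4, from the methylene end of the azomethine imine to the terminal carbon of the alkyne, and N7-C1, from the acylated nitrogen to the carbon that bears the pyridine ring. C5-N2 drops to a single bond, and C4-C1, the triple bond of the alkyne, drops to a double bond. In the azomethine imine `C[N+:2](=[CH2:5])[N-:7]C(=O)C(F)(F)F`, N2 bears a methyl group and the formal positive charge, and it is singly bonded to N7. N7 bears the formal negative charge and a trifluoroacetyl group, attached through the carbonyl carbon, which in turn carries the trifluoromethyl group. In the alkyne `c1ccc([C:1]#[CH:4])nc1`, C4 bears one hydrogen, and C1 is joined to the pyridine ring through the ring carbon next to the ring nitrogen. The product `C[N:2]1[CH2:5][CH:4]=[C:1](c2ccccn2)[N:7]1C(=O)C(F)(F)F` has no formal charges, and its new five-membered ring runs through N2, C5, C4, C1 and N7, with the two nitrogens adjacent. One level serves throughout, B3LYP-D3(BJ)/def2-SVP, and the energies are electronic; the geometries are those optimised in the gas phase, and a solvent model enters by single-point energies on them; barriers are heights above the separated molecules. For this step the calculation gives a barrier of 3.0 kcal/mol in the gas phase and of 6.4 kcal/mol in a conductor-like polarizable continuum model of acetonitrile: a change of +3.4 kcal/mol. Looking at all 187 counted steps of this class, eight of ten shifts lie from +1.7 kcal/mol to +5.7 kcal/mol, around a median of +3.1 kcal/mol; this step, itself counted, lies within that span. If a further step of this class is in question, to get the barrier in the conductor-like model of acetonitrile, add 3.1 kcal/mol to the one in the gas phase, plus or minus 2.6 kcal/mol (so far does the span reach from its median); the margin takes up the spread of the shift: how near a continuum model comes to a real solvent is another matter; with 2.6 kcal/mol of margin on 3.1 kcal/mol, eight cases of ten share the sign of the shift, while its size runs from +1.7 kcal/mol to +5.7 kcal/mol. Worked through for this step, 3.0 kcal/mol plus 3.1 kcal/mol equals 6.1 kcal/mol; computed in the conductor-like model of acetonitrile, the barrier is 6.4 kcal/mol, and that leaves 0.3 kcal/mol, inside the margin; the barrier in the gas phase, left as it is, lies 3.4 kcal/mol from the value computed in the conductor-like model of acetonitrile. With the geometries unchanged, a better level, ωB97M-V/def2-TZVP, gives this step a gas-phase barrier of 11.0 kcal/mol.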